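What sits on the four atoms that matter? Read the drawn reaction, `C[C:6](C)=[C:8](N)/[C:1](C)=[CH:2]\N>>C[C:6]1(C)[C@:8]2(N)[C@@H:2](N)[C@@:1]21C`, and the groups are plain: C6 carries two methyl groups, C8 an amino group, C1 a methyl group, and C2 an amino group and a hydrogen. The carbon chain runs C6, C8, C1, C2, with a double bond at each end. In the product, C8-C2 forms, C1-C6 forms, C8-C6 drops to a single bond, and C1-C2 drops to a single bond. The drawn product has two three-membered rings that share one bond.

At the saddle point, the reacting atoms form a ring of four atoms. That saddle point and the minima on both sides were optimised at B3LYP-D3(BJ)/def2-SVP, and every other level here is a single point on those geometries. Three things have to be known. How high is the saddle point? What separates the two ends of the path? How far does each number differ from level to level?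

Barriers are counted from the minimum at the reactant end of the path; unless something else is named they are given in electronic energy, in the gas phase, at B3LYP-D3(BJ)/def2-SVP. For the height, the calculation finds a barrier in electronic energy above the minimum at the reactant end of the path at B3LYP-D3(BJ)/def2-SVP in the gas phase that comes to 73.2 kcal/mol. The two ends of the path are separated by a reaction energy in electronic energy between the minima at the two ends of the path at B3LYP-D3(BJ)/def2-SVP in the gas phase that comes to 32.6 kcal/mol.

A sceptic asks next whether these values belong to the level that located the structures. The test is to keep the structures and change the level, one name at a time. The first candidate keeps the basis set. It brings a barrier in electronic energy above the minimum at the reactant end of the path at B3LYP/def2-SVP//B3LYP-D3(BJ)/def2-SVP in the gas phase that comes to 73.8 kcal/mol. For the ends of the path, the same structures yield a reaction energy in electronic energy between the minima at the two ends of the path at B3LYP/def2-SVP//B3LYP-D3(BJ)/def2-SVP in the gas phase that comes to 32.3 kcal/mol. Set against B3LYP-D3(BJ)/def2-SVP, B3LYP/def2-SVP//B3LYP-D3(BJ)/def2-SVP moves the barrier, counted from the minimum at the reactant end of the path, by 0.6 kcal/mol, which counts as about the same, both in electronic energy in the gas phase.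

What happens when the basis set and the functional are both replaced? One such single point brings a barrier in electronic energy above the minimum at the reactant end of the path at M06-2X/def2-TZVP//B3LYP-D3(BJ)/def2-SVP in the gas phase that comes to 73.0 kcal/mol. Its energy between the two ends is a reaction energy in electronic energy between the minima at the two ends of the path at M06-2X/def2-TZVP//B3LYP-D3(BJ)/def2-SVP in the gas phase that comes to 26.2 kcal/mol. Set against B3LYP-D3(BJ)/def2-SVP, M06-2X/def2-TZVP//B3LYP-D3(BJ)/def2-SVP moves the barrier, counted from the minimum at the reactant end of the path, by 0.3 kcal/mol, which counts as about the same, both in electronic energy in the gas phase.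

One name remains, and the same three questions go to it. This single point brings a barrier in electronic energy above the minimum at the reactant end of the path at ωB97M-V/def2-TZVP//B3LYP-D3(BJ)/def2-SVP in the gas phase that comes to 73.9 kcal/mol. Between the ends of the path stands a reaction energy in electronic energy between the minima at the two ends of the path at ωB97M-V/def2-TZVP//B3LYP-D3(BJ)/def2-SVP in the gas phase that comes to 27.9 kcal/mol. Set against B3LYP-D3(BJ)/def2-SVP, ωB97M-V/def2-TZVP//B3LYP-D3(BJ)/def2-SVP moves the barrier, counted from the minimum at the reactant end of the path, by 0.7 kcal/mol, which counts as about the same, both in electronic energy in the gas phase.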